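`C/C=C\C[C:8](N)=[N+:3]=[CH-:1]`

Let us start at the board with the bonds. C8-C1 forms, and that is the one bond the drawing adds. C8-N3 is drawn double in the starting material and drops to a single bond in the product. We write the reactant with its labels, `C/C=C\C[C:8](N)=[N+:3]=[CH-:1]`, and next to it the product, `C/C=C\C[C:8]1(N)[CH:1]=[N:3]1`.

What do we read off the drawings? In the reactant N3 sits in the middle of a three-atom chain, carries the formal positive charge and is drawn with a double bond to each neighbour. C1 is the terminal carbon with one hydrogen and the formal negative charge. C8 carries the amino group and the methylene that leads out to the butenyl chain with its cis double bond. In the product the formal charges are gone, and C1, N3 and C8 make up a ring of three atoms, with the amino group and the chain still on C8. The two ends of the chain have to meet, so the reacting atoms at the saddle point also form a ring of three.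

Now our questions. Where on the way from open chain to ring does the transition state lie? How long is the gap between the two carbons there, and how high is the energy? Does the ring close in one go, or is there a stop on the way?

Two conventions go up in the corner of the board. For everything on bonding, by bond order is meant the Wiberg bond order in the IAO basis. For the heights, energies are given in electronic energy at B3LYP-D3(BJ)/def2-SVP in the gas phase, unless something else is named, and a barrier is counted from the minimum at the reactant end of the path.

We walk the path from the reactant end and look at the top. The calculation tells us that the transition state lies at 0% of the stretch of the path in which the bonds change, and judged by how far the bond changes have come, the transition state is early. The thing to watch in the molecule here is the distance between the two chain ends. According to the calculation, 2% into the stretch of the path in which the bonds change, the electronic energy at B3LYP-D3(BJ)/def2-SVP in the gas phase stands at 24.9 kcal/mol above the minimum at the reactant end of the path; C8-C1 is 2.00 Å long (bond order 0.27). For the climb itself the calculation gives a barrier of 24.9 kcal/mol in electronic energy above the minimum at the reactant end of the path at B3LYP-D3(BJ)/def2-SVP in the gas phase. On the same geometries it gives a barrier of 18.2 kcal/mol in electronic energy above the minimum at the reactant end of the path at ωB97M-V/def2-TZVP//B3LYP-D3(BJ)/def2-SVP in the gas phase.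

How far along is the midpoint of the ring closure? In the calculation, C8-C1 reaches half of its change at 38% of the stretch of the path in which the bonds change. As for a stop on the way, the path runs in one stage.

We move on toward the product end and keep our eyes on the same two carbons and on the energy. The calculation finds that 73% into the stretch of the path in which the bonds change, the electronic energy at B3LYP-D3(BJ)/def2-SVP in the gas phase stands at 9.5 kcal/mol above the minimum at the reactant end of the path; C8-C1 is 1.61 Å long (bond order 0.84).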